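How high is the barrier when this molecule turns about its central bond? We begin with the drawing: `O=C(c1c([c:6]([n:8](-[c:9]2[cH:2]cc(c[c:3]2[F:1])F)[n:7]1)-[n:4]1c(ccc1C)C)C)NCc1ccc(Cl)cc1`. Behind energies and geometries stands OrbMol v2, which is a neural network potential. We read the skeleton first. A pyrazole ring holds the structure together, and its N8 carries a difluorophenyl ring through the bond N8-C9, the bond we follow. One fluorine of that ring lies opposite C9, on the far side of the ring, and the turning leaves it on the line of the bond. At C6 of the pyrazole a dimethylpyrrole hangs on through its nitrogen N4, with a methyl group on each carbon flanking that nitrogen. Further round the pyrazole sit a methyl group and then a carboxamide, whose nitrogen leads through a methylene to a chlorophenyl ring. No bond is made or broken, and the drawing at the end repeats the drawing at the start. We turn the difluorophenyl ring about N8-C9 and watch its neighbours.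

What happens here is a rotation about the bond linking two aromatic rings, through the flat form. The drawing gives us atoms and bonds, and it leaves the angles and distances open, so we put our questions in order. Who sits beside the axis? Of the four atoms beside the axis, C3 bears a fluorine, C2 bears a hydrogen, C6 bears an aryl ring and N7 is bare. Which atoms meet on the way through? In the flat form C6 lines up with C2, and N7 with C3. How far does the turning run? At the start the twist of one ring against the other is about 55°, at the transition state 0°, at the end about 55°. The torsion angle C6-N8-C9-C3 measures 180° in the transition structure. Does the axis itself respond? N8-C9 is 1.42 Å at the start, 1.43 Å at the saddle point and 1.42 Å at the end. How tight do the two meeting places become? Where C6 passes C2, N4···H2 closes to 2.19 Å at the transition state. Where N7 passes C3, N7···F1 closes to 2.57 Å at the saddle. Does the outer angle at C9 open as the rings go through? At the saddle point the angle N8-C9-C2 comes to 122°; it is 121° at the start and 121° at the end. The potential approximates ωB97M-V with def2-TZVPD.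

Now we turn to the energies, the question we began with. The scale is gas-phase electronic energy, from the starting minimum. The passage costs a barrier of 4.5 kcal/mol. The path was traced from one starting conformer. The end lies at 0.0 kcal/mol against the start, which counts as level. Only this passage was computed, not the one that brings C6 past C3.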